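What do you see at the reacting atoms as drawn? Put the whole reaction in front of you: `[CH:7]#[N+:3][S-:1].CO[CH:6]=[CH2:4]>>CO[C@H:6]1[S:1][N:3]=[CH:7][CH2:4]1`. The step drawn here, read from left to right, is a 1,3-dipolar cycloaddition of a nitrile sulfide to an alkene.

Take the left-hand molecule, `[CH:7]#[N+:3][S-:1]`. It is a chain of three heavy atoms. C7 carries one hydrogen beside its triple bond to N3. N3 stands in the middle with a formal positive charge, and S1 stands at the end with a formal negative charge and no substituent. Now the partner, `CO[CH:6]=[CH2:4]`. What does its double bond carry? C6 bears one hydrogen and a methoxy group, attached through its oxygen. C4 is a methylene end with two hydrogens. You can see that the two alkene carbons differ: the methoxy group stands on C6 alone.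

Which bonds have to change? Two bonds form. C7-C4 is a new bond from the hydrogen-bearing carbon of the left-hand molecule to the methylene end of the alkene. S1-C6 is a new bond from the sulfur to the carbon with the methoxy group. C4-C6 drops to a single bond, and C7-N3, triple as drawn on the left, is a double bond on the right.

And what do you get? You get `CO[C@H:6]1[S:1][N:3]=[CH:7][CH2:4]1`, a five-membered ring of S1, N3, C7, C4 and C6. C6 now bears sulfur, oxygen, carbon and one hydrogen, and it is drawn as a stereocentre. C4 is a ring methylene, C7 keeps its hydrogen, and the formal charges have gone from the drawing.

Geometries from B3LYP-D3(BJ)/def2-SVP; on them electronic energies in the gas phase, barriers from the separated molecules.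

The barrier of this step: 2.6 kcal/mol at B3LYP-D3(BJ)/def2-SVP; 4.5 kcal/mol at B3LYP-D3(BJ)/def2-TZVP; the move, +1.9 kcal/mol.

Over 453 steps of the class, computed alike, that change has a median of +3.0 kcal/mol; its middle eight tenths run from +2.2 kcal/mol to +4.1 kcal/mol: this step lies under the lower end of that span.

A next step of this class computed alike: its barrier at B3LYP-D3(BJ)/def2-SVP plus the class's median, give or take 1.1 kcal/mol, is what to expect at B3LYP-D3(BJ)/def2-TZVP: it held in eight of ten or more of these steps.

For this step the sum is 5.6 kcal/mol and the barrier at B3LYP-D3(BJ)/def2-TZVP 4.5 kcal/mol: 1.1 kcal/mol apart, within the allowance.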